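What can be said before any calculation? The reaction as drawn is `CC(C)[CH2:1][B-:4]1([N:7](C)[Cl:8])OCCO1>>CC(C)[CH2:1][N:7](C)[B:4]1OCCO1.[Cl-:8]`. On the left, B4 carries a formal negative charge and holds four atoms: C1 of an isobutyl group, N7 and two ring oxygens. N7 bears a methyl group and Cl8 as well as B4. On the right, C1 is bound to N7, N7 is still bound to B4, the boron is neutral and chloride stands alone. Which bonds must change? C1-N7 forms, C1-B4 breaks and N7-Cl8 breaks.

The step drawn here, read from left to right, is a shift of carbon from boron to nitrogen with loss of chloride.

What should such a change cost? From the structures one would expect the two ring oxygens to support the neutral boron that results. The forecaster reasoned that the nitrogen-chlorine bond was weak and polarised and that chloride was an excellent leaving group. The forecaster thought the unhindered primary carbon should move with ease. The forecaster assumed that the medium would support the charge separation. And the balance of bonds? The forecaster argued that a strong carbon-nitrogen bond and a very strong boron-nitrogen bond would outweigh the weak nitrogen-chlorine bond and the carbon-boron bond. It concluded that the step would release energy even with free chloride in the medium.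

Before any figure can mean anything, the terms of the count must be fixed: the level is ωB97M-V/def2-TZVP//B3LYP-D3(BJ)/ma-def2-SVP (with p functions on hydrogen) in a conductor-like polarizable continuum model of tetrahydrofuran, the energies are given in electronic energy and a barrier is counted from the reactant at its lowest located minimum, unless something else is named; the geometries were optimised in that medium too. How high is the saddle point on those terms? The calculation arrives at an 18.2 kcal/mol barrier at ωB97M-V/def2-TZVP//B3LYP-D3(BJ)/ma-def2-SVP (with p functions on hydrogen) in a conductor-like polarizable continuum model of tetrahydrofuran, in electronic energy, above the reactant at its lowest located minimum. The blind forecast of 12.0 kcal/mol for the barrier in electronic energy above the reactant at its lowest located minimum at ωB97M-V/def2-TZVP//B3LYP-D3(BJ)/ma-def2-SVP (with p functions on hydrogen) in a conductor-like polarizable continuum model of tetrahydrofuran came out 6.2 kcal/mol too low.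

Does the start of the count matter? The minimum at the reactant end of the path offers a start of its own. From there the saddle point carries an 18.2 kcal/mol barrier at ωB97M-V/def2-TZVP//B3LYP-D3(BJ)/ma-def2-SVP (with p functions on hydrogen) in a conductor-like polarizable continuum model of tetrahydrofuran, in electronic energy, above the minimum at the reactant end of the path.

Then the method: what becomes of the figure when the structures stay and the level changes? On the geometries optimised at B3LYP-D3(BJ)/ma-def2-SVP (with p functions on hydrogen), the saddle point's and those of the minima on both sides, the barrier in electronic energy above the reactant at its lowest located minimum in a conductor-like polarizable continuum model of tetrahydrofuran comes to 8.0 kcal/mol at B3LYP-D3(BJ)/ma-def2-SVP (with p functions on hydrogen), 10.6 kcal/mol at B3LYP-D3(BJ)/def2-TZVP, 18.7 kcal/mol at M06-2X/def2-TZVP and 18.2 kcal/mol at ωB97M-V/def2-TZVP.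

Where does the step lead? The path closes with a -69.9 kcal/mol reaction energy at ωB97M-V/def2-TZVP//B3LYP-D3(BJ)/ma-def2-SVP (with p functions on hydrogen) in a conductor-like polarizable continuum model of tetrahydrofuran, in electronic energy, between the minima at the two ends of the path. The calculation also returns a -78.2 kcal/mol reaction energy at B3LYP-D3(BJ)/ma-def2-SVP (with p functions on hydrogen) in a conductor-like polarizable continuum model of tetrahydrofuran, in electronic energy, between the minima at the two ends of the path. The step shows a -67.9 kcal/mol reaction energy at ωB97M-V/def2-TZVP//B3LYP-D3(BJ)/ma-def2-SVP (with p functions on hydrogen) in a conductor-like polarizable continuum model of tetrahydrofuran, in electronic energy, between the separate, relaxed molecules of the two sides. The blind forecast of -45.0 kcal/mol for the reaction energy in electronic energy between the separate, relaxed molecules of the two sides at ωB97M-V/def2-TZVP//B3LYP-D3(BJ)/ma-def2-SVP (with p functions on hydrogen) in a conductor-like polarizable continuum model of tetrahydrofuran came out 22.9 kcal/mol too high.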